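`C[C:9]#[N+:6][C-:1](c1cccc(Cl)c1)[CH:7]=[CH2:4]`

A methyl group sits on C9 and a phenyl ring sits on C1, and that ring carries a chlorine atom meta to C1, in the step `C[C:9]#[N+:6][C-:1](c1cccc(Cl)c1)[CH:7]=[CH2:4]>>C[C:9]1=[N:6][C:1](c2cccc(Cl)c2)=[CH:7][CH2:4]1`. The step drawn here, read from left to right, is a 1,5-electrocyclisation of a C-vinyl nitrile ylide.

How are the reacting atoms joined in the reactant? In `[CH2:4]=[CH:7][C-:1]([N+:6]#[C:9]C)c1cccc(Cl)c1` a chain of five heavy atoms runs from C9 through N6, C1 and C7 to C4. C9 and N6 are joined by a triple bond. N6 carries a formal positive charge, and C1 carries a formal negative charge. C9 and C4 stand at the two ends of this chain and share no bond.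

What sits at the vinyl end of the chain? C7 bears one hydrogen and is joined to C1 by a single bond. C4 is a methylene end, joined to C7 by a double bond.

Which bonds change? C9-C4 forms, and it is the one new bond between atoms that were unconnected. C7-C4 drops to a single bond. C1-C7 rises to a double bond. C9-N6 drops from a triple bond to a double bond. Nothing breaks as drawn, and no hydrogen changes its atom.

What is new in the product? The molecule `C[C:9]1=[N:6][C:1](c2cccc(Cl)c2)=[CH:7][CH2:4]1` is a five-membered ring with one nitrogen atom in it, and it bears no formal charge. C4 is now a ring methylene between C7 and C9. C9 bears the methyl group and C1 bears the chlorophenyl ring, each now on a ring carbon with a double bond.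

B3LYP-D3(BJ)/def2-SVP for energies, geometries and harmonic frequencies alike, an ideal gas at 298.15 K and 1 atm; in this class one molecule passes through the saddle point, and barriers count from the reactant at its lowest located minimum. From electronic to Gibbs free energy a barrier adds three changes: zero-point energy, thermal enthalpy, and entropy times minus the temperature. This reaction's barrier: 11.5 kcal/mol in electronic energy, 12.3 kcal/mol in free energy; the correction is +0.8 kcal/mol. One molecule keeps its translation and nearly all its rotation: the entropy term alone comes to +2.0 kcal/mol. 66 reactions counted for the class: a median correction of +0.7 kcal/mol, four in five between -0.2 kcal/mol and +1.0 kcal/mol; here it lies inside that range. What to try on a further reaction of the class: add 0.7 kcal/mol, allow a margin of 0.9 kcal/mol; at least four cases in five stayed inside that. Here: 12.2 kcal/mol by the sum, 12.3 kcal/mol by the calculation: 0.1 kcal/mol apart, inside the margin.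

How often such an estimate holds was counted on some computed cases of the class; for further cases it may hold less often.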